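What barrier, and what lengths of the two changing bonds at the transition state, belong to the step `O1[C@H]2C[C@H]3C[C@]1([N:4](CC#C)CCC[CH2:3][Br:7])C[C@@H](C2)c1ccccc13>>C1[C@@H]2C[C@@]3([N+:4]4(CC#C)[CH2:3]CCC4)C[C@H](C[C@@H]1O3)c1ccccc12.[Br-:7]`?

The forecaster could see the structures, the bonds that change, the level and the medium, and it could see no number of the calculation. As drawn, the step is a ring closure in which an amine displaces bromide from its own chain. In the reactant, N4 carries a chain of four carbons that ends at C3, and C3 holds Br7. N4-C3 forms and C3-Br7 breaks. The product has a five-membered ring around a positively charged nitrogen, and bromide stands beside it as an ion.

The forecaster reasoned that two neutral centres would become an ion pair, and that the transition state should be late and strongly polarised. It pictured bromide close to the growing ammonium centre, and it thought that this attraction would offset part of the charge-separation cost. The forecaster reasoned that a four-carbon chain would bend the attack angle below the ideal. The forecaster judged the nitrogen a poor nucleophile, since the cage carbon bearing an oxygen and the propargyl group should withdraw from it. The forecaster concluded that the barrier should exceed that of a simple trialkylamine. It expected C3-Br7 to be strongly stretched at the saddle point. It expected N4-C3 to be fairly short, because the step would be late and the ring would hold the nitrogen close.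

Now the energies. The neural network potential OrbMol v2 produced both geometries and energies. Gas-phase electronic energy is meant, counted from the starting minimum, unless noted. The step comes with a reaction energy of 10.4 kcal/mol from start to end of the path, where the products remain together as an ion pair. How high is the barrier? The calculation finds a barrier of 28.1 kcal/mol. The blind guess of 26.0 kcal/mol for the barrier was 2.1 kcal/mol too low. A single starting conformer stands behind the barrier.

And the two changing bonds? Wiberg bond orders were taken from GFN2-xTB. The saddle point carries a bond order of 0.48 for C3-Br7 in the transition state, beside a bond order of 0.39 for N4-C3.

Next come the lengths. The optimised reactant has C3-Br7 of length 1.96 Å at the reactant end, and the saddle point has a C3-Br7 distance of 2.60 Å in the transition structure. The forecast of 2.60 Å for C3-Br7 was right to the printed digit. In the product the computation shows N4-C3 of length 1.54 Å at the end of the path, and the saddle point has N4-C3 of length 1.98 Å at the saddle point. The guess of 2.03 Å for N4-C3 turned out 0.05 Å too long. The potential approximates ωB97M-V in def2-TZVPD. The reaction energy is uphill only because nothing solvates the ions in the gas phase: in a polar solvent such a ring closure runs downhill, to the ammonium salt.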